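The forecaster pictured a single cyclic hydrogen transfer as soon as it saw the two structures. Partner A is `C=C(C)[CH2:7][OH:9]`, which bears H7, H9, C7 and O9, and partner B is `[H]/N=[CH:6]\[N:1]=C`, which bears N1 and C6. In partner A, C7 carries the hydroxyl group and stands next to an alkene carbon that bears a methyl group and a methylene end. In partner B, C6 stands between two nitrogens, and one of them is N1. Two bonds must form, H7-C6 and H9-N1, and three must break, C7-H7, O9-H9 and C6-N1. C7-O9 rises to a double bond. The reacting atoms O9, H9, N1, C6, H7 and C7 make up a ring of six atoms at the transition state. The products are `C=C(C)C=O` and two molecules of `C=N`.

The forecaster reasoned that the two nitrogens on C6 should make that carbon willing to take H7 as a hydride-like atom. It reasoned that N1 should be a reasonable base for H9. The forecaster expected the alkene next to C7 to help a little as H7 departs. Moving two hydrogens while cutting C6-N1 in the same motion would, in the forecaster's view, demand a tight arrangement and a real energy cost. The forecaster argued that the heteroatoms should polarise the transfers and ease that cost somewhat. On the geometry, the forecaster pictured C7-H7 as partly stretched at the transition state. The forecaster thought the move of H9 from oxygen to nitrogen should be the easier one, and that O9-H9 should stretch less than C7-H7. The forecaster concluded that the transition state should be central, with neither reactant-like nor product-like geometry on top. The forecaster guessed one figure for the barrier and one for each of those two stretched bonds.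

Anyone planning around this step wants the height of the climb before anything else. For the numbers that now come, energies are given in electronic energy at ωB97M-V/def2-TZVP//B3LYP-D3(BJ)/def2-SVP in the gas phase, unless something else is named, and a barrier is counted from the separated molecules. The density functional used for the geometries yields a barrier in electronic energy above the separated molecules at B3LYP-D3(BJ)/def2-SVP in the gas phase that comes to 43.8 kcal/mol. The reference treatment gives a barrier in electronic energy above the separated molecules at ωB97M-V/def2-TZVP//B3LYP-D3(BJ)/def2-SVP in the gas phase that comes to 56.5 kcal/mol. The blind forecast of 40.0 kcal/mol for the barrier in electronic energy above the separated molecules at ωB97M-V/def2-TZVP//B3LYP-D3(BJ)/def2-SVP in the gas phase was 16.5 kcal/mol too low.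

The overall balance of the step comes to a reaction energy in electronic energy between the separate, relaxed molecules of the two sides at ωB97M-V/def2-TZVP//B3LYP-D3(BJ)/def2-SVP in the gas phase that comes to 14.8 kcal/mol. Next, the work of bending each molecule into its shape at the transition state. The electronic distortion energy of partner A at B3LYP-D3(BJ)/def2-SVP in the gas phase, 96.4 kcal/mol, is larger than that of partner B, 26.6 kcal/mol. Once bent, the two partners meet with an electronic interaction energy of -79.1 kcal/mol between the two distorted partners at the transition state at B3LYP-D3(BJ)/def2-SVP in the gas phase.

Now the structure at the top of the climb, a true saddle point with a single imaginary frequency of 748i cm-1. That motion is mainly the two hydrogens in flight. C7-H7 makes up 35% of the stretching of the several forming and breaking bonds in the imaginary mode, and H7-C6 makes up 28% of the stretching of the several forming and breaking bonds in the imaginary mode. O9-H9 makes up 25% of the stretching of the several forming and breaking bonds in the imaginary mode, and H9-N1 makes up 11% of the stretching of the several forming and breaking bonds in the imaginary mode.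

Take the hydrogen on carbon. The optimised structures have a C7-H7 distance of 1.11 Å at the reactant end of the path and a C7-H7 distance of 1.53 Å at the transition state. The forecast of 1.30 Å for C7-H7 was 0.23 Å too short.

The hydrogen on oxygen is next, with an O9-H9 distance of 0.98 Å at the reactant end of the path and an O9-H9 distance of 1.43 Å at the transition state. The forecast of 1.20 Å for O9-H9 was 0.23 Å too short.

On the receiving side, the saddle point has an H7-C6 distance of 1.28 Å and an H9-N1 distance of 1.12 Å. The carbon-nitrogen bond that must break in partner B comes with a C6-N1 distance of 1.41 Å at the reactant end of the path and a C6-N1 distance of 1.51 Å at the transition state.

Lengths tell one part of the story, and bond orders and charges tell another. The charges are IAO charges and the bond orders are of Wiberg's kind, in the IAO basis, at B3LYP-D3(BJ)/def2-SVP. Between the two molecules, partner A has given up 0.06 e of charge at the transition state, and partner B has taken up 0.06 e of charge at the transition state. The carbon-oxygen link in partner A carries a C7-O9 bond order of 1.41 at the transition state.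

That leaves the question of how far each bond has come. C7-H7 stands at 67% of its change in bond order, and O9-H9 stands at 70% of its change in bond order. On the receiving side, H7-C6 stands at 59% of its change in bond order, and H9-N1 stands at 68% of its change in bond order. C6-N1 stands at 20% of its change in bond order. The several forming and breaking bonds have made 57% of their change in bond order on average. The blind forecast that the transition state would be central holds: this is a central transition state.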